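Take the reaction `COC[C:5](=[O:1])[CH:9]=[C:7]=[O:8].FC(F)(F)[CH:6]=[O:3]>>COC[C:5]1=[CH:9][C:7](=[O:8])[O:3][C@H:6](C(F)(F)F)[O:1]1` and ask which bonds have to be made and which have to be broken. As drawn, from left to right, this step is a [4+2] cycloaddition of an alpha-oxoketene with a carbonyl compound to a 1,3-dioxin-4-one. Two bonds have to be made: O1-C6 and C7-O3. And which are broken? As drawn, none goes altogether, and every atom of both molecules ends up in the one product. What do you have to work with, then? The alpha-oxoketene offers a chain of four atoms: O1, C5, C9 and C7. C5 is a ketone carbon, double-bonded to O1, and it bears the methoxymethyl group, a methylene joined to a methoxy oxygen. C9 bears one hydrogen and links C5 to C7. C7 is the ketene carbon, with double bonds to C9 and to O8 and no further substituent. The other molecule is trifluoroacetaldehyde: O3 is double-bonded to C6, and C6 bears one hydrogen and the trifluoromethyl group. Now follow the remaining bonds along the chain. O1-C5 drops to a single bond, C9-C7 drops to a single bond, and C6-O3 drops to a single bond. C5-C9 rises to a double bond. What is new in the product? A six-membered ring of O1, C5, C9, C7, O3 and C6. C6 now bears two ring oxygens beside its hydrogen and trifluoromethyl group, and it is a stereocentre, drawn in one configuration. C7 now bears O3 beside its carbonyl oxygen O8.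
Gas phase, electronic energies, barriers from the complex of the two partners; the geometries come from B3LYP-D3(BJ)/def2-SVP. At B3LYP-D3(BJ)/def2-SVP the saddle point lies 2.4 kcal/mol below the separated molecules and above the complex to which they first bind, 8.7 kcal/mol below them: the barriers here count from that complex. The depth of the complex is no sharp number here: in a double-zeta basis close partners borrow each other's basis functions, and that lowers both the complex and the transition state by a few kcal/mol against the separated molecules. At B3LYP-D3(BJ)/def2-SVP this step's barrier is 6.3 kcal/mol, at B3LYP-D3(BJ)/def2-TZVP 6.7 kcal/mol: a move by +0.4 kcal/mol. Of its class 248 steps are computed alike: for them that move has a median of +1.7 kcal/mol, and eight of ten lie between +0.8 kcal/mol and +2.4 kcal/mol: this step lies under the lower end of that span. In eight of ten or more of these steps the class's median, added to the barrier at B3LYP-D3(BJ)/def2-SVP, gave the barrier at B3LYP-D3(BJ)/def2-TZVP to within 0.9 kcal/mol: on a next step of the class computed alike allow for that much. On this step itself 6.3 kcal/mol with the median added gives 8.0 kcal/mol, 1.3 kcal/mol from the 6.7 kcal/mol at B3LYP-D3(BJ)/def2-TZVP: outside that allowance; taken as it is, the barrier at B3LYP-D3(BJ)/def2-SVP misses that at B3LYP-D3(BJ)/def2-TZVP by 0.4 kcal/mol; this step is itself among the 248 steps counted.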